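Which bonds have to be made and broken in `c1c[c:1]([N+:7]#[C-:2])co1>>c1c[c:1]([C:2]#[N:7])co1`? As drawn, from left to right, this step is a rearrangement of an isocyanide to a nitrile. C1-C2 is the new bond, and C1-N7 is lost. What is the molecule on the left? It is a furan, a ring of five atoms: four carbons and one oxygen. Its ring carbon C1 carries the isocyano group through N7; N7 bears a formal positive charge and a triple bond to the end atom C2, which bears a formal negative charge. And on the right? You have a furan again, with C2 on C1 as the carbon of a cyano group, N7 as the end atom of the triple bond, and no formal charges anywhere in the molecule. Where does C1 stand in the ring? You count one ring carbon between C1 and the oxygen on the short way round, and C1 carries no hydrogen on either side.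

The energies are electronic, in the gas phase; by reaction energy is meant the difference between the reactant and the product, each at its lowest located minimum; one set of geometries, optimised at B3LYP-D3(BJ)/def2-SVP, serves both levels. This step's reaction energy reads -21.5 kcal/mol at B3LYP-D3(BJ)/def2-SVP and -23.3 kcal/mol at B3LYP-D3(BJ)/def2-TZVP: the reaction energy shifts by -1.8 kcal/mol. Within the class, over 192 counted steps, the shift has a median of -1.6 kcal/mol, eight of ten from -1.7 kcal/mol to -1.3 kcal/mol; this step, one of those counted, lies under that span. Given a further step of the class, the class's rule gives that step's reaction energy at B3LYP-D3(BJ)/def2-TZVP as the one at B3LYP-D3(BJ)/def2-SVP less 1.6 kcal/mol, allowing 0.3 kcal/mol, that span's farthest reach from its median; such a margin covers the move from one level to the other and says nothing of the error left at the second. Applied to this step, the rule turns -21.5 kcal/mol into -23.1 kcal/mol (less 1.6 kcal/mol); at B3LYP-D3(BJ)/def2-TZVP the calculation gives -23.3 kcal/mol, 0.2 kcal/mol away, inside the margin; since the margin is the span's longer side, a step beyond the end nearer the median can still lie inside it.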